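Start with the drawing and what sits on the reacting atoms: a saturated carbon carrying four different groups stands next to a carbon-nitrogen double bond, in `C[C:1](O)(/[N:5]=[CH:4]\N)[NH2:8]>>C/[C:1](O)=[N:5]/[CH:4](N)[NH2:8]`. The steps classed with this one are steps that start from one molecule, taken from a public data set and computed anew; they share one pattern of bonds with it: a carbon-nitrogen bond forms, a carbon-nitrogen bond breaks, a carbon-nitrogen single bond becomes a double bond and a carbon-nitrogen double bond becomes a single bond. The class takes in which changing bonds share an atom and leaves out all else in a structure; in size the members go up to 10 non-hydrogen atoms. The reactant, `C[C:1]([NH2:8])(O)/[N:5]=[CH:4]\N`, is an open chain and neutral, with no formal charge on any atom. C1 bears a methyl group, a hydroxyl group, the amino group of N8, and N5. N5 carries no hydrogen; it is singly bonded to C1 and doubly bonded to C4. C4 bears one hydrogen and a second amino group. N8 and C4 are not bonded in the reactant; the path between them runs through C1 and N5. Four bonds change, all among these four atoms. N8-C4 forms and C1-N8 breaks, which hands the amino group of N8 from one carbon to the other. On N5, C4-N5 drops to a single bond and C1-N5 rises to a double bond. At the saddle point the reacting atoms C1, N5, C4 and N8 form a ring of four atoms. New in the product, `C/[C:1](O)=[N:5]/[CH:4](N)[NH2:8]`: C4 is a saturated carbon with two amino groups and one hydrogen, and C1 bears the methyl group and the hydroxyl group beside its double bond to N5. Gas phase, electronic energies, barriers from the minimum at the reactant end of the path; the geometries come from B3LYP-D3(BJ)/def2-SVP. From B3LYP/def2-SVP to B3LYP-D3(BJ)/def2-SVP this step's barrier goes from 63.2 kcal/mol to 63.3 kcal/mol: by +0.1 kcal/mol. The class's own record, 116 steps computed alike: a median move of -0.7 kcal/mol, eight of ten from -2.3 kcal/mol to 0.0 kcal/mol: this step lies over the upper end of that span. Here the allowance outweighs the class's median move, -0.7 kcal/mol; for a next step computed alike expect the barrier at B3LYP-D3(BJ)/def2-SVP within 1.6 kcal/mol of its barrier at B3LYP/def2-SVP plus the class's median: it held in eight of ten or more of these steps. Left as it stands, this step's 63.2 kcal/mol at B3LYP/def2-SVP lies 0.1 kcal/mol from its barrier at B3LYP-D3(BJ)/def2-SVP; with the median added the sum reads 62.5 kcal/mol and misses by 0.8 kcal/mol: within the allowance; here the barrier at B3LYP/def2-SVP taken as it is lies nearer than the sum; that allowance is the span's longer side from the median: a step can lie beyond the end nearer the median and within the allowance. This step is itself among the 116 steps counted.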